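Let us put the reaction on the board: `CC(=O)/[CH:9]=[N+:4](/C)[O-:6].CO/[CH:3]=[CH:8]/C>>CO[C@H:3]1[C@H:9](C(C)=O)[N:4](C)[O:6][C@@H:8]1C`. The nitrone `CC(=O)/[CH:9]=[N+:4](/C)[O-:6]` carries an acetyl group on C9, and N4 bears a methyl group and the oxygen O6. The alkene `CO/[CH:3]=[CH:8]/C` has a methoxy group on C3 and a methyl group on C8. In the second member the alkene is `C/[CH:8]=[CH:3]/CO`, with a hydroxymethyl group on C3 and the same methyl group on C8. That one group is all we change, and it sits on C3, an atom that gains a bond: C9-C3 forms, O6-C8 forms, and the product has a ring of five atoms.

From the structures one would expect the acetyl group to pull electron density from C9, so C9 should seek an electron-rich alkene carbon. The forecaster reasoned that the methoxy lone pair would push density onto C8 and leave C3 partly positive. Joining C9 to C3 should then be the mismatched sense, and the forecaster expected a relatively high barrier for the methoxy member. For the hydroxymethyl member the forecaster expected no strong preference to violate. It pictured the hydroxyl group reaching the acetyl oxygen or the nitrone oxygen, a contact that should pull the transition state down. The forecaster expected the hydroxymethyl member to have the lower barrier, and it guessed a definite size for the gap.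

The setting, unless another is named: electronic energy, ωB97M-V/def2-TZVP//B3LYP-D3(BJ)/def2-SVP, the gas phase, with a barrier measured from the separated molecules. For the ordering of the two members, the blind forecast that the hydroxymethyl member would have the lower barrier holds: the barrier in electronic energy above the separated molecules at ωB97M-V/def2-TZVP//B3LYP-D3(BJ)/def2-SVP in the gas phase for the methoxy member, 15.2 kcal/mol, is higher than that for the hydroxymethyl member, 11.9 kcal/mol. The blind forecast of 4.0 kcal/mol for the gap by which the hydroxymethyl member would lie below the other, both barriers taken in electronic energy above the separated molecules at ωB97M-V/def2-TZVP//B3LYP-D3(BJ)/def2-SVP in the gas phase, came out 0.7 kcal/mol too large, which counts as a hit. In the calculation, the barrier in electronic energy above the separated molecules at ωB97M-V/def2-TZVP//B3LYP-D3(BJ)/def2-SVP in the gas phase of the hydroxymethyl member lies 3.3 kcal/mol below that of the methoxy member.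

Now we look at each member's transition state. The charges are IAO charges and the bond orders are of Wiberg's kind, in the IAO basis, at B3LYP-D3(BJ)/def2-SVP. We begin with C9-C3, the bond at the changed atom, and take O6-C8 beside it. Here O6-C8 and C9-C3 are about equally far along at the transition state of the methoxy member, and at the transition state of the hydroxymethyl member, O6-C8 and C9-C3 are about equally far along. Looking further, the two members are about the same in the mean share of their change in bond order that the two forming bonds have made, the charge on C9, the charge on O6 and the synchronicity, all at the transition state.

Next we ask about the changed atom itself: the charge on C3 at the transition state of the methoxy member, 0.03 e, is more positive than that at the transition state of the hydroxymethyl member, -0.18 e. Then the neighbouring alkene carbon: the charge on C8 at the transition state of the hydroxymethyl member, -0.04 e, is more positive than that at the transition state of the methoxy member, -0.08 e.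

Where does the step end? In the calculation, the reaction energy in electronic energy between the separate, relaxed molecules of the two sides at ωB97M-V/def2-TZVP//B3LYP-D3(BJ)/def2-SVP in the gas phase for the methoxy member, -33.2 kcal/mol, is higher than that for the hydroxymethyl member, -37.1 kcal/mol.

A last look at the barriers: the barrier in electronic energy above the separated molecules at B3LYP-D3(BJ)/def2-SVP in the gas phase for the methoxy member, 10.4 kcal/mol, is higher than that for the hydroxymethyl member, 6.6 kcal/mol.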